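Two bonds have to be made in `C/[N+:3]([CH2-:9])=[CH:1]\c1ccc([N+](=O)[O-])cc1.Cl[C:5]#[CH:7]>>C[N:3]1[CH2:9][CH:7]=[C:5](Cl)[C@@H:1]1c1ccc([N+](=O)[O-])cc1`: C1-C5 and C9-C7. No bond is broken outright. C1-N3 drops to a single bond, and C5-C7 drops to a double bond. On the left, `[CH2-:9]/[N+:3](C)=[CH:1]/c1ccc([N+](=O)[O-])cc1` carries a formal positive charge on N3 and a formal negative charge on C9. N3 bears a methyl group and is joined to two carbons: to C9, a methylene end, by a single bond, and to C1 by a double bond. C1 bears one hydrogen and a benzene ring with a nitro group para to C1. The other molecule, `[CH:7]#[C:5]Cl`, is a two-carbon alkyne in which C5 bears the chlorine and C7 the hydrogen. Reading the labels across the arrow, C1 meets the chlorine-bearing carbon C5, and C9 meets the hydrogen-bearing carbon C7. The drawn product `C[N:3]1[CH2:9][CH:7]=[C:5](Cl)[C@@H:1]1c1ccc([N+](=O)[O-])cc1` has a five-membered ring, with N3, C9, C7, C5 and C1 in that order around it. N3 and C9 carry no formal charge there. N3 still bears its methyl group, C1 bears its hydrogen and the nitrophenyl ring, and the chlorine stays on C5, which is double-bonded to C7.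

The step drawn here, read from left to right, is a 1,3-dipolar cycloaddition of an azomethine ylide to an alkyne.

To follow the step, two conventions are needed. Energies are given in electronic energy at B3LYP-D3(BJ)/def2-SVP in the gas phase and a barrier is counted from the complex of the two partners, unless something else is named. By bond order is meant the Wiberg bond order in the IAO basis.

Where does the transition state lie on the path? 24% of the stretch of the path in which the bonds change lies before the transition state. How far have the bond changes come there? Judged by how far the bond changes have come at the transition state, 18% on average (under 40% early, over 60% late), the transition state is early; the per cent of the stretch says where it lies on the way, which is another measure. The atoms to look at are C1 with C5 and C9 with C7. 25% of the way along the stretch of the path in which the bonds change, the electronic energy at B3LYP-D3(BJ)/def2-SVP in the gas phase lies 4.7 kcal/mol above the complex of the two partners; C1-C5 measures 2.54 Å (bond order 0.17), C9-C7 measures 2.44 Å (0.22). How high is the transition state? The path carries a barrier of 4.7 kcal/mol in electronic energy above the complex of the two partners at B3LYP-D3(BJ)/def2-SVP in the gas phase. Beside it stands a barrier of 4.8 kcal/mol in electronic energy above the complex of the two partners at ωB97M-V/def2-TZVP//B3LYP-D3(BJ)/def2-SVP in the gas phase. Along the path the bonds change in one stage.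

The path runs on past the transition state. The pairs to read again are C1 with C5 and C9 with C7. 74% of the way along the stretch of the path in which the bonds change, the electronic energy at B3LYP-D3(BJ)/def2-SVP in the gas phase lies 34.8 kcal/mol below the complex of the two partners; C1-C5 measures 1.94 Å (bond order 0.73), C9-C7 measures 1.80 Å (0.85). The path goes on beyond the point at 74% of that stretch: the energy there is still 44.5 kcal/mol above the minimum at the product end of the path. The calculation gives a reaction energy of -79.3 kcal/mol in electronic energy between the minima at the two ends of the path at B3LYP-D3(BJ)/def2-SVP in the gas phase.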